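Start with the drawing: `C[C:9]#[N+:8][C-:10](c1ccccc1Cl)[CH:3]=[C:7](C)[CH3:4]>>C/[CH:9]=[N:8]/[C:10](c1ccccc1Cl)=[CH:3]\[C:7](C)=[CH2:4]`. C9 carries a methyl group and a triple bond to N8, which bears the formal plus charge. C10, with the formal minus charge, carries a chlorophenyl ring, with the chlorine next to the point of attachment, and the vinyl carbon C3. C3 is double-bonded to C7, and C7 holds two methyl groups. One of these is the C4 methyl, which holds H4.

The step drawn here, read from left to right, is a [1,6] shift of hydrogen from a methyl group, cis to the dipole on the far carbon of the vinyl group, to the nitrile carbon of a C-vinyl nitrile ylide, giving a 2-azatriene.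

One bond forms, H4-C9, and one breaks, H4-C4. As drawn, C4-C7 rises to a double bond, C3-C10 rises to a double bond, C7-C3 drops to a single bond, and N8-C9 drops from a triple to a double bond. What, then, does the transition state look like? How far has each bond to H4 come, and does the charge on H4 change on the way? How high is the climb, and where does the step end?

The optimised transition state has lengths of 1.41 Å for H4-C9 and 1.33 Å for H4-C4 at the transition state. For scale, the path starts with an H4-C4 distance of 1.11 Å at the reactant end of the path and finishes with an H4-C9 distance of 1.11 Å at the product end of the path.

Charges are IAO charges and bond orders are Wiberg bond orders in the IAO basis, at B3LYP-D3(BJ)/def2-SVP. H4-C9 has made 45% of its change in bond order at the transition state, and H4-C4 has made 46% of its change in bond order. H4-C4 and H4-C9 are about equally far along at the transition state, and the step has a synchronicity of 0.99 at the transition state. In the carbon frame, the saddle point shows C4-C7 with a bond order of 1.26 at the transition state, C3-C10 with a bond order of 1.26 and C7-C3 with a bond order of 1.52. Next to them stands N8-C10 with a bond order of 1.35. The migrating atom has a charge of 0.13 e on H4 at the reactant end of the path and a charge of 0.12 e on H4 at the transition state. The saddle point is central, and the path runs in one stage.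

Now the energy. The setting, unless another is named: electronic energy, B3LYP-D3(BJ)/def2-TZVP//B3LYP-D3(BJ)/def2-SVP, the gas phase, with a barrier measured from the minimum at the reactant end of the path. The climb comes out as a barrier that comes to 13.4 kcal/mol in electronic energy above the minimum at the reactant end of the path at B3LYP-D3(BJ)/def2-TZVP//B3LYP-D3(BJ)/def2-SVP in the gas phase. The step ends with a reaction energy of -16.2 kcal/mol in electronic energy between the minima at the two ends of the path at B3LYP-D3(BJ)/def2-TZVP//B3LYP-D3(BJ)/def2-SVP in the gas phase.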